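`C/[N:3]=[N+:9](\C)[N-:7]c1cccc(Cl)c1.C[C:4]#[CH:8]>>C[N:3]1[N:9](C)[N:7](c2cccc(Cl)c2)[CH:8]=[C:4]1C`

`CN(C)C(=O)[N-:7]/[N+:9](C)=[N:3]/C.C[C:4]#[CH:8]>>CN(C)C(=O)[N:7]1[N:9](C)[N:3](C)[C:4](C)=[CH:8]1`

Taken from left to right as drawn, the one reaction is a 1,3-dipolar cycloaddition of an azimine to an alkyne and so is the other.

Both reactions take propyne and an azimine built on a chain of three nitrogen atoms, N3, N9 and N7. The left-hand side of each holds two separate molecules. In propyne, C4 carries the methyl group and C8 carries the hydrogen. In the azimine, N3 carries a methyl group, N9 carries a methyl group and a formal positive charge, and N7 carries a formal negative charge. The right-hand side of each holds one molecule without formal charges: a five-membered ring of N3, N9, N7, C8 and C4. Two bonds are new on that side: N3-C4 forms and N7-C8 forms, and these close the ring. N3-N9, drawn double on the left, drops to a single bond. C4-C8, drawn triple on the left, drops to a double bond. The one group that is changed stands on N7. In the 3-chlorophenyl member, N7 is bonded to a carbon of a benzene ring, with the chlorine meta to that carbon. In the dimethylcarbamoyl member, N7 is bonded to a carbonyl carbon that also bears a dimethylamino nitrogen. On both sides of each reaction the group stands directly on N7, an atom of the new bond N7-C8.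

Reactants and products keep the structures optimised at B3LYP-D3(BJ)/def2-SVP, at whichever level their energy is computed; only the level changes; the reaction energies stay electronic and in the gas phase; both reaction energies are defined alike: the difference between the separate, relaxed molecules of the two sides, with the left-hand side subtracted; two reaction energies within 1.0 kcal/mol of each other are too close to call; otherwise the more negative one is named as the lower.

The 3-chlorophenyl member has a reaction energy of -55.3 kcal/mol at B3LYP-D3(BJ)/def2-SVP, the dimethylcarbamoyl member one of -59.0 kcal/mol; the dimethylcarbamoyl member's reaction energy is the lower of the two, by 3.7 kcal/mol.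

At ωB97M-V/def2-TZVP the reaction energy of the 3-chlorophenyl member is -56.9 kcal/mol and that of the dimethylcarbamoyl member -58.6 kcal/mol: the dimethylcarbamoyl member is lower in reaction energy by 1.7 kcal/mol.

The difference, the dimethylcarbamoyl member's reaction energy less the 3-chlorophenyl member's, is what a formal exchange would cost or give: the dimethylcarbamoyl member's reaction forwards together with the 3-chlorophenyl member's backwards.

Putting ωB97M-V/def2-TZVP in place of B3LYP-D3(BJ)/def2-SVP shifts the 3-chlorophenyl member's reaction energy by -1.6 kcal/mol and the dimethylcarbamoyl member's by +0.4 kcal/mol; the difference reads -3.7 kcal/mol at B3LYP-D3(BJ)/def2-SVP and -1.7 kcal/mol at ωB97M-V/def2-TZVP and so changes by 2.0 kcal/mol.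

The count for this class covers 570 pairs built from 377 reactions: this change of level shifts a reaction energy by 1.6 kcal/mol and the difference within a pair by 1.1 kcal/mol, median sizes; in eight pairs out of ten the difference changes by at most 2.0 kcal/mol; ranking is possible at B3LYP-D3(BJ)/def2-SVP for 447 pairs: at ωB97M-V/def2-TZVP the ranking comes out the same in 417, opposite in 1, too close to call in 29; that count includes this pair.

If a further pair from the class is to be judged, the difference at B3LYP-D3(BJ)/def2-SVP serves as the estimate at ωB97M-V/def2-TZVP, to within 2.0 kcal/mol eight times out of ten; the lower member stays the lower in 417 of 447 pairs that can be ranked; single reaction energies are shifted more, but less than twice as much: 1.6 kcal/mol against 1.1 kcal/mol in the median; the counts compare one setting with the other and give no verdict on either level.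

This pair: a change of 2.0 kcal/mol in the difference, within the 2.0 kcal/mol that covers eight pairs in ten; the dimethylcarbamoyl member stays the lower member, at B3LYP-D3(BJ)/def2-SVP and at ωB97M-V/def2-TZVP.

How often such an estimate holds was counted on some computed cases of the class; for further cases it may hold less often.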